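`CO[C:1]([O:9][C@@H:2](C(C)(C)C)[CH:8]=[CH2:3])=[CH2:7]`

A tert-butyl group, a hydrogen and a vinyl group sit on C2, right next to the oxygen O9, and a methoxy group sits on C1, in the step `CO[C:1]([O:9][C@@H:2](C(C)(C)C)[CH:8]=[CH2:3])=[CH2:7]>>CO[C:1](=[O:9])[CH2:7][CH2:3]/[CH:8]=[CH:2]/C(C)(C)C`. The step drawn here, read from left to right, is a Claisen-type [3,3]-sigmatropic rearrangement of an allyl vinyl or allyl aryl ether, sulfide or amine.

What does the reactant hold at its other reacting atoms? C1 carries two oxygens, the methoxy oxygen and O9, and a double bond to C7, a methylene end with two hydrogens. O9 links C1 to C2, which is a stereocentre as drawn. The vinyl group on C2 consists of C8, with one hydrogen, and C3, a second methylene end with two hydrogens. The chain C7, C1, O9, C2, C8, C3 therefore has a double bond at each end.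

Which bonds form and which break? One of each: C7-C3 is the new bond, joining the two methylene ends, and O9-C2 breaks.

What becomes of the two double bonds and their neighbours? C7-C1 drops to a single bond, and C1-O9 rises to a double bond. On the other side of the chain, C8-C3 drops to a single bond, and C2-C8 rises to a double bond.

What shape do the reacting atoms take at the saddle point? They form a ring of six atoms, in a chair.

What comes out? The product `CO[C:1](=[O:9])[CH2:7][CH2:3]/[CH:8]=[CH:2]/C(C)(C)C` is a methyl ester with a link of two methylene groups from its carbonyl carbon C1 to a double bond, drawn trans, that bears the tert-butyl group on C2.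

Barriers from the reactant at its lowest located minimum, in electronic energy, in the gas phase, on geometries optimised at B3LYP-D3(BJ)/def2-SVP.

24.0 kcal/mol at M06-2X/def2-TZVP, 23.3 kcal/mol at ωB97M-V/def2-TZVP: this step's barrier moves by -0.7 kcal/mol between the two. The 2,091 steps of its class computed alike show -1.1 kcal/mol in the median for that change, eight of ten between -1.6 kcal/mol and -0.2 kcal/mol: this step lies inside that span. For a next step of this class computed alike: add the class's median to the barrier at M06-2X/def2-TZVP and allow for 0.9 kcal/mol: so near the sum came to the barrier at ωB97M-V/def2-TZVP in eight of ten or more of these steps. Tried on this step: 22.9 kcal/mol expected, 23.3 kcal/mol found at ωB97M-V/def2-TZVP: off by 0.4 kcal/mol, inside the allowance.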